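`C[Si](C)(C)[C:7]1=[C:6](Cl)[CH2:8][N:2]=[N:9][CH2:1]1>>C[Si](C)(C)[C:7]([C:6](Cl)=[CH2:8])=[CH2:1].[N:2]#[N:9]`

`COC(OC)[C:7]1=[C:6](Cl)[CH2:8][N:2]=[N:9][CH2:1]1>>COC(OC)[C:7]([C:6](Cl)=[CH2:8])=[CH2:1].[N:2]#[N:9]`

Each of the two reactions drawn here, read from left to right, is a retro-Diels-Alder loss of dinitrogen from a 3,6-dihydropyridazine to a diene.

The single change between the two structures is the group on C7: the trimethylsilyl member has a silicon bearing three methyl groups there, and the dimethoxymethyl member has a carbon bearing one hydrogen and two methoxy groups. The rest of the drawing is the same. Each starting material is a six-membered ring of four carbons and two nitrogens. The ring atoms run C7, C6, C8, N2, N9, C1, with C1 bonded back to C7. C6 bears a chlorine, C8 and C1 are methylene carbons, and the ring has two double bonds, C6-C7 and N9-N2. In both members the same two bonds break, C8-N2 and C1-N9, and no bond forms between atoms that were apart. C8-C6 rises to a double bond, C7-C1 rises to a double bond, and C6-C7 drops to a single bond. N9-N2 ends as the triple bond of dinitrogen. C7 keeps all three of its neighbours, and one of them is C1, the carbon that parts from N9. C8 stands two bonds from C7, through C6. The products are dinitrogen and an open-chain diene with methylene ends at C8 and C1, chlorine on C6 and the member's group on C7.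

Which barrier is the lower is said only for gaps over 1.0 kcal/mol; every barrier below is an electronic energy in the gas phase; either member's barrier starts from the reactant at its lowest located minimum; no structure is optimised anew for either level: the geometries are those of B3LYP-D3(BJ)/def2-SVP.

At B3LYP/def2-SVP, the trimethylsilyl member has a barrier of 11.1 kcal/mol and the dimethoxymethyl member one of 12.4 kcal/mol, a gap of 1.3 kcal/mol with the trimethylsilyl member as the lower.

The trimethylsilyl member comes to a barrier of 10.8 kcal/mol at B3LYP-D3(BJ)/def2-SVP, the dimethoxymethyl member to one of 11.2 kcal/mol, a gap of 0.4 kcal/mol: too close to call.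

Set against B3LYP/def2-SVP, B3LYP-D3(BJ)/def2-SVP moves the trimethylsilyl member's barrier by -0.3 kcal/mol and the dimethoxymethyl member's by -1.2 kcal/mol: the gap (the dimethoxymethyl member's barrier less the trimethylsilyl member's) goes from +1.3 kcal/mol to +0.4 kcal/mol and so moves by 0.9 kcal/mol.

Across 315 counted pairs of 253 reactions in this class, the median size of a barrier's move is 0.4 kcal/mol, that of a gap's move 0.3 kcal/mol; 0.8 kcal/mol or less is the move of eight gaps in ten; where the gap is called at B3LYP/def2-SVP, in 159 pairs, the order holds at B3LYP-D3(BJ)/def2-SVP in 128, turns in 1 and is too close to call in 30; this pair is among those counted.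

Should a further pair of this class come up, the gap at B3LYP-D3(BJ)/def2-SVP is usually found within 0.8 kcal/mol of the gap at B3LYP/def2-SVP; against a gap's 0.3 kcal/mol, a barrier's own median move is 0.4 kcal/mol: more, but not twice as much; how true either level is lies outside these numbers.

For this pair the gap's move is 0.9 kcal/mol: beyond the 0.8 kcal/mol that covers eight cases of ten; the pair's order, called at B3LYP/def2-SVP, comes too close to call at B3LYP-D3(BJ)/def2-SVP.

How often such an estimate holds was counted on some computed cases of the class; for further cases it may hold less often.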